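`C[C:4](=[CH:5]/O)/[C:8](C)=[N:6]/N`

Methyl groups sit on C4 and on C8, a hydroxyl group and one hydrogen sit on C5, and an amino group sits on N6 in the reaction `C[C:4](=[CH:5]/O)/[C:8](C)=[N:6]/N>>C[C:4]1=[C:8](C)[N:6](N)[C@H:5]1O`. What is called its class here: steps of two public data sets, computed anew, whose bonds form, break and change in order between the same elements and in the same pattern as this one's. In the reactant, the atoms C5, C4, C8 and N6 form an unbranched chain: a double bond joins C5 to C4, a single bond joins C4 to C8, and a double bond joins C8 to N6. One end of this chain is an enol unit, with the hydroxyl group on the doubly bonded carbon C5. The other end is a hydrazone unit, with the nitrogen-nitrogen single bond at N6. C5 and N6 are the two ends of the chain, and no bond joins them in the reactant. The molecule is neutral, and neither structure as drawn carries a formal charge. Reactant and product hold the same atoms, so the step is an isomerisation in which nothing enters or leaves. One bond forms: C5-N6 joins the ends of the chain. C4-C5 drops to a single bond. C8-N6 drops to a single bond. C8-C4 rises to a double bond. At the saddle point the reacting atoms C4, C5, N6 and C8 form a ring of four atoms. The product is a four-membered ring of three carbons and one nitrogen. Its C5 is a stereocentre, drawn as one configuration, bearing the hydrogen, the hydroxyl group and two ring bonds, and its N6 is now a ring nitrogen bearing the amino group. Gas phase, electronic energies, barriers from the minimum at the reactant end of the path; the geometries come from B3LYP-D3(BJ)/def2-SVP. The barrier of this step: 52.7 kcal/mol at M06-2X/def2-TZVP; 51.2 kcal/mol at ωB97M-V/def2-TZVP; the move, -1.5 kcal/mol. Among the 261 steps of its class computed alike the median move is -1.6 kcal/mol; between -2.2 kcal/mol and -1.2 kcal/mol lie eight of ten: this step lies inside that span. For a next step of this class computed alike: add the class's median to the barrier at M06-2X/def2-TZVP and allow for 0.6 kcal/mol: in eight of ten or more of these steps the sum lay that near the barrier at ωB97M-V/def2-TZVP. For this step too the sum came within the allowance: 51.1 kcal/mol, 0.1 kcal/mol from its barrier at ωB97M-V/def2-TZVP; without the median added the miss is 1.5 kcal/mol; this step is one of the 261 steps counted.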